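`O=C1CC[N+:4](=[CH2:2])[N-:9]1.C[C:3]#[C:5]c1cccc(F)c1`

C2-C3 and N9-C5 are the two bonds to make in `O=C1CC[N+:4](=[CH2:2])[N-:9]1.C[C:3]#[C:5]c1cccc(F)c1>>C[C:3]1=[C:5](c2cccc(F)c2)[N:9]2C(=O)CC[N:4]2[CH2:2]1`, and nothing on the drawing breaks outright. As drawn, from left to right, this step is a 1,3-dipolar cycloaddition of an azomethine imine to an alkyne. One molecule, `[CH2:2]=[N+:4]1CCC(=O)[N-:9]1`, is a five-membered ring built from two adjacent nitrogens, two methylene carbons and a carbonyl carbon. N4 is the ring nitrogen with the formal positive charge, and a double bond joins it to C2, a methylene end outside the ring. N9, its neighbour in the ring, has the formal negative charge and is also bonded to the carbonyl carbon. The other molecule, `C[C:3]#[C:5]c1cccc(F)c1`, is an alkyne with different groups at its two ends: C3 carries a methyl group, and C5 carries a phenyl ring with a fluorine at the meta position. C2 bonds to the methyl-bearing C3, and N9 bonds to the aryl-bearing C5. C2-N4 drops to a single bond, and C3-C5 drops to a double bond. The product, `C[C:3]1=[C:5](c2cccc(F)c2)[N:9]2C(=O)CC[N:4]2[CH2:2]1`, has a new five-membered ring of N4, C2, C3, C5 and N9, which shares the nitrogen-nitrogen bond with the original ring. In that new ring, C2 is a methylene carbon between N4 and C3, C3 bears the methyl group, C5 bears the aryl group and N9, and both nitrogens are neutral. Harmonic frequencies, geometries and energies all come from B3LYP-D3(BJ)/def2-SVP, gas phase; both barriers are heights above the separated molecules; throughout this class two molecules meet at the saddle point. No vibration is ever at rest; what all of them keep at absolute zero is the zero-point energy, and its change enters the barrier. This step's correction, +1.1 kcal/mol, is the barrier with zero-point energy, 7.2 kcal/mol, less the electronic barrier, 6.1 kcal/mol. A median correction of +1.0 kcal/mol comes from 392 counted steps of the class; the range +0.7 kcal/mol to +1.4 kcal/mol covers four of five; the step told here lies inside that range. To estimate a further step of this class, add 1.0 kcal/mol to its electronic barrier and expect to be within 0.4 kcal/mol, as for at least four in five counted steps. 6.1 kcal/mol plus 1.0 kcal/mol makes 7.1 kcal/mol; computed: 7.2 kcal/mol; the gap, 0.1 kcal/mol, lies inside the margin.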